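`COC/[CH:7]=[CH:8]/[C:6](C)(C)[S:2][C:4]#[N:3]`

The ring of atoms in which the bonds change has six members at the saddle point, S2, C4, N3, C7, C8 and C6, and they belong to this reaction: `COC/[CH:7]=[CH:8]/[C:6](C)(C)[S:2][C:4]#[N:3]>>COC[C@H:7]([CH:8]=[C:6](C)C)[N:3]=[C:4]=[S:2]`. The step drawn here, read from left to right, is a [3,3]-sigmatropic rearrangement of an allylic cyanate or thiocyanate to an isocyanate or isothiocyanate.

The starting material, `COC/[CH:7]=[CH:8]/[C:6](C)(C)[S:2][C:4]#[N:3]`, is an open-chain thiocyanate. Its sulfur S2 sits on C6, a carbon that also carries two methyl groups and is joined to C8. C8 is double-bonded to C7, and C7 carries a methoxymethyl group, drawn trans to C6 across that double bond. S2 is also single-bonded to C4, the carbon of the cyano group, and C4 is triple-bonded to N3. In the step, N3-C7 forms and S2-C6 breaks. C8-C7 drops to a single bond, and C6-C8 rises to a double bond. C4-S2 rises to a double bond, and N3-C4 drops from a triple to a double bond. In the product, `COC[C@H:7]([CH:8]=[C:6](C)C)[N:3]=[C:4]=[S:2]`, C7 is a stereocentre that bears N3, a hydrogen and the methoxymethyl group, and S2 is the end atom of the new isothiocyanate group.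

In the steps of this class one molecule passes through the saddle point; either barrier is a height above the reactant at its lowest located minimum; energies, harmonic frequencies and geometries are from B3LYP-D3(BJ)/def2-SVP, gas phase. No vibration is ever at rest; what all of them keep at absolute zero is the zero-point energy, and its change enters the barrier. A barrier of 12.1 kcal/mol with zero-point energy stands beside this step's electronic barrier of 12.6 kcal/mol: the correction is -0.5 kcal/mol. 395 steps of the class are counted: their median correction is -0.8 kcal/mol, and four of five run from -1.4 kcal/mol to -0.2 kcal/mol; this step's correction lies inside that range. With 0.8 kcal/mol taken off, the electronic barrier met the barrier with zero-point energy within 0.6 kcal/mol in at least four of five counted steps; the same serves for a further step of the class. The rule's answer for this step is 11.8 kcal/mol, the calculated barrier 12.1 kcal/mol; they part by 0.3 kcal/mol: inside the margin.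

How often such an estimate holds was counted on some computed cases of the class; for further cases it may hold less often.

With the geometries unchanged, a better level, ωB97M-V/def2-TZVP, gives this step an electronic barrier of 21.8 kcal/mol.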